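Question: for the ring closure `C[c:3]1[nH][c:6](O)[c:7](O)[n:5]1>>C[C:3]12N[C:6]1(O)[C:7](O)=[N:5]2`, how high is the barrier, how long is the new bond at the saddle point, and where along the path does the saddle point lie?

The forecaster could see the two drawn structures, the list of bonds that change, the method and the medium. It could not see any energy, any length or any bond order from the calculation.

The structures say this much. The reactant `C[c:3]1[n:5][c:7](O)[c:6](O)[nH]1` is a five-membered ring of three carbons and two nitrogens, with a methyl group on C3 and a hydroxyl group on each of C6 and C7. In the product `C[C:3]12[N:5]=[C:7](O)[C:6]1(O)N2` a new bond, C6-C3, forms across that ring. The atoms stay the same and nothing leaves, so the step is an isomerisation. The product is bicyclic: a three-membered ring and a four-membered ring share the new bond. As drawn, C6-C7 drops to a single bond, C7-N5 rises to a double bond, and C3-N5 drops to a single bond.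

The forecaster reasoned that the closure would destroy the cyclic conjugation of the reactant, since C3 and C6 would both become saturated. It thought that the two small fused rings of the product would add a second cost. The hydroxyl groups and the methyl group were expected to give no relief. From these costs the forecaster concluded that the product should lie high above the reactant, and that the saddle point should therefore look like the bicyclic product. The barrier was expected to be the energy of the product plus a small reverse barrier. For the new bond the forecaster pictured a distance that would already have moved toward the value of the product.

Now the calculation, starting with the geometry. The optimised saddle point has a single imaginary frequency of 399i cm-1, its reacting atoms C3 and C6 form a ring of three with the spectator NH nitrogen while the changing bonds make up the four-membered ring, and the path runs in one stage. Across the ring it shows C6-C3 at 1.97 Å at the transition state, to be set beside C6-C3 at 1.46 Å at the product end of the path. The blind forecast of 1.92 Å for C6-C3 at the transition state was 0.05 Å too short, which counts as a hit.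

The energy comes next, and a convention is needed for it: unless something else is named, an energy here is an electronic energy at B3LYP-D3(BJ)/def2-SVP in the gas phase, and a barrier is counted from the minimum at the reactant end of the path. With the other two functionals the climb comes out as a barrier of 91.4 kcal/mol in electronic energy above the minimum at the reactant end of the path at M06-2X/def2-TZVP//B3LYP-D3(BJ)/def2-SVP in the gas phase and as a barrier of 89.2 kcal/mol in electronic energy above the minimum at the reactant end of the path at ωB97M-V/def2-TZVP//B3LYP-D3(BJ)/def2-SVP in the gas phase. The product end is reached with a reaction energy of 69.5 kcal/mol in electronic energy between the minima at the two ends of the path at B3LYP-D3(BJ)/def2-SVP in the gas phase. For the geometry's own method the calculation finds a barrier of 93.7 kcal/mol in electronic energy above the minimum at the reactant end of the path at B3LYP-D3(BJ)/def2-SVP in the gas phase. On this quantity, the blind forecast of 66.0 kcal/mol for the barrier in electronic energy above the minimum at the reactant end of the path at B3LYP-D3(BJ)/def2-SVP in the gas phase was 27.7 kcal/mol too low.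

What remains is how far the bonds have come at the saddle point; by bond order is meant the Wiberg bond order in the IAO basis, by charge the IAO charge. The new bond has a C6-C3 bond order of 0.38 at the transition state, and C6-C3 stands at 33% of its change in bond order. Around the ring the computed structure has a C6-C7 bond order of 1.06, a C7-N5 bond order of 1.54 and a C3-N5 bond order of 1.01. As for the place of the saddle point on the path, the blind forecast that the transition state would be late does not hold: the saddle point is early. This step's reaction energy is better taken from ωB97M-V/def2-TZVP, which on the same geometries gives +62.0 kcal/mol.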